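The reaction is drawn as `C/[N+:3]([CH2-:8])=[CH:4]/[C:9](C)=[O:6].Br[C:10]#[CH:5]>>C[N:3]1[CH2:8][CH:5]=[C:10](Br)[C@H:4]1[C:9](C)=[O:6]`. The azomethine ylide `C/[N+:3]([CH2-:8])=[CH:4]/[C:9](C)=[O:6]` has a methyl group on N3, a bare methylene end at C8, and at its other end C4, which carries one hydrogen and an acetyl group attached through C9. As drawn, N3 bears the formal positive charge and C8 the formal negative charge. The alkyne `Br[C:10]#[CH:5]` has bromine on C10 and hydrogen on C5. Each molecule therefore offers one substituted and one unsubstituted reacting carbon, and two orientations are possible.

The substituted carbon at substituted carbon path joins the two substituted carbons: C4-C10 and C8-C5 form, and the product `C[C:9](=[O:6])[C@@H:4]1[C:10](Br)=[CH:5][CH2:8][N:3]1C` has bromine on the ring carbon next to the one bearing the acetyl group. The substituted carbon at unsubstituted carbon path makes the opposite pairing: C4-C5 and C8-C10 form, and the product `C[C:9](=[O:6])[C@@H:4]1[CH:5]=[C:10](Br)[CH2:8][N:3]1C` has bromine on the ring carbon joined to the methylene group C8. Either way two new bonds form, a five-membered ring closes, and the nitrogen ends with no formal charge. In both products N3 stays bonded to C4 and C8, and the two alkyne carbons complete the ring. The triple bond C10-C5 ends as a double bond, and the double bond N3-C4 ends as a single bond.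

From these structures alone, one would expect the acetyl group to pull electron density out of C4, and the forecaster then took C4 for the less nucleophilic end of the ylide, which is probably mistaken, since that group makes C4 the enolate-like end. On that premise, C8 would be left with the larger share of the donor orbital and with the more carbanion-like character, though both probably belong to C4. Bromine should donate through its lone pair into the triple bond, and the forecaster mistakenly took that donation to push the acceptor orbital's weight toward C5, whereas such donation by itself pushes that weight toward C10. From those premises, the forecaster reasoned that C8-C5 would pair the most nucleophilic end with the most electrophilic alkyne carbon. The forecaster reasoned that the other orientation would mismatch the orbital coefficients. The forecaster judged that this electronic preference would outweigh any effect of the size of bromine. The forecaster expected that the substituted carbon at substituted carbon path would have the lower barrier.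

Unless something else is named, an energy here is an electronic energy at ωB97M-V/def2-TZVP on geometries from B3LYP-D3(BJ)/def2-SVP in the gas phase and a barrier is counted from the separated molecules. The blind forecast that the substituted carbon at substituted carbon path would have the lower barrier does not hold: the barrier in electronic energy above the separated molecules at ωB97M-V/def2-TZVP//B3LYP-D3(BJ)/def2-SVP in the gas phase on the substituted carbon at substituted carbon path, 5.2 kcal/mol, and that on the substituted carbon at unsubstituted carbon path, 5.1 kcal/mol, are about the same. Side by side, the barrier in electronic energy above the separated molecules at ωB97M-V/def2-TZVP//B3LYP-D3(BJ)/def2-SVP in the gas phase of the substituted carbon at unsubstituted carbon path and that of the substituted carbon at substituted carbon path lie 0.1 kcal/mol apart, which counts as about the same. The substituted carbon at unsubstituted carbon path and the substituted carbon at substituted carbon path lie too close to name a winner.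

The transition states themselves come next. In both paths the transition state has the acetyl carbonyl group s-cis to the reacting double bond N3-C4. The charges are IAO charges and the bond orders are of Wiberg's kind, in the IAO basis, at B3LYP-D3(BJ)/def2-SVP. The transition state is early in both paths. The two paths are about the same in the mean share of their change in bond order that the two forming bonds have made, the charge on C4 and the charge on C8, all at the transition state.

How evenly do the two forming bonds develop in each path? The synchronicity at the transition state of the substituted carbon at unsubstituted carbon path, 0.82, is smaller than that at the transition state of the substituted carbon at substituted carbon path, 0.91. For the path that joins C4 to C10, C8-C5 and C4-C10 are about equally far along at the transition state of the substituted carbon at substituted carbon path. The charges on the two alkyne carbons complete the comparison at the saddle point: one path has -0.20 e on C10 at the transition state of the substituted carbon at substituted carbon path and -0.25 e on C5. The other path has -0.20 e on C10 at the transition state of the substituted carbon at unsubstituted carbon path and -0.24 e on C5.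

Between the reactants and the two products, the reaction energy in electronic energy between the separate, relaxed molecules of the two sides at ωB97M-V/def2-TZVP//B3LYP-D3(BJ)/def2-SVP in the gas phase on the substituted carbon at substituted carbon path, -77.7 kcal/mol, and that on the substituted carbon at unsubstituted carbon path, -78.1 kcal/mol, are about the same. For the barriers once more, the barrier in electronic energy above the separated molecules at B3LYP-D3(BJ)/def2-SVP in the gas phase on the substituted carbon at substituted carbon path, 1.5 kcal/mol, and that on the substituted carbon at unsubstituted carbon path, 1.8 kcal/mol, are about the same.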